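`Cl/[CH:8]=[CH:3]/[CH:4]=[CH2:2].NC(=O)[CH:7]=[CH2:1]>>NC(=O)[C@H:7]1[C@@H:8](Cl)[CH:3]=[CH:4][CH2:2][CH2:1]1`

`Cl/[CH:8]=[CH:3]/[CH:4]=[CH2:2].O=C[CH:7]=[CH2:1]>>O=C[C@@H:7]1[C@H:8](Cl)[CH:3]=[CH:4][CH2:2][CH2:1]1`

The pair shown is made of two reactions of a single class: from left to right as drawn, a Diels-Alder reaction each time.

Both reactions start from one and the same molecule, `Cl/[CH:8]=[CH:3]/[CH:4]=[CH2:2]`, a chain of four carbons with double bonds C3-C8 and C2-C4 and a chlorine atom on C8. In the carbamoyl member it stands on the left-hand side beside `NC(=O)[CH:7]=[CH2:1]`, in the formyl member beside `O=C[CH:7]=[CH2:1]`, and each of these two molecules has a double bond C1-C7. The right-hand side of each reaction is a single molecule: `NC(=O)[C@H:7]1[C@@H:8](Cl)[CH:3]=[CH:4][CH2:2][CH2:1]1` in the carbamoyl member, `O=C[C@@H:7]1[C@H:8](Cl)[CH:3]=[CH:4][CH2:2][CH2:1]1` in the formyl member. There the bonds C2-C1 and C8-C7 form, and C7, C8, C3, C4, C2 and C1 make up a six-membered ring. C1-C7, C3-C8 and C2-C4, double on the left-hand side, each drop to a single bond, and C4-C3, single on the left-hand side, rises to a double bond. The one group that changes from member to member is the group on C7: a carbamoyl group in the carbamoyl member, a formyl group in the formyl member. On the left-hand side it is bonded directly to C7, an atom of the double bond C1-C7; on the right-hand side it is bonded directly to the same atom, now a ring carbon that carries the new bond C8-C7.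

Which member has the lower, that is the more negative, reaction energy is said only for differences above 1.0 kcal/mol; what is compared throughout is the reaction energy at B3LYP-D3(BJ)/def2-SVP in the gas phase; for both members the reaction energy is taken between the separate, relaxed molecules of the two sides, right-hand side less left-hand side; neither kind of energy has structures of its own: structures and harmonic frequencies are those of B3LYP-D3(BJ)/def2-SVP; each free energy is that of ideal gases at 1 atm and 298.15 K; a product that is one molecule has less free motion than the two reactants had, and only the free energy counts that loss of entropy. For the reaction energy in electronic energy the calculation returns -47.7 kcal/mol for the carbamoyl member and -44.2 kcal/mol for the formyl member: a difference of 3.5 kcal/mol, and the carbamoyl member lies lower. In free energy the reaction energy of the carbamoyl member is -27.7 kcal/mol and that of the formyl member -25.6 kcal/mol; the carbamoyl member's reaction energy is the lower of the two, by 2.1 kcal/mol. On paper, the formyl member's reaction forwards and the carbamoyl member's backwards add up to an exchange, whose energy is the formyl member's reaction energy less the carbamoyl member's. As the kind of energy changes, the carbamoyl member's reaction energy shifts by +20.0 kcal/mol, the formyl member's by +18.6 kcal/mol; the difference was +3.5 kcal/mol and becomes +2.1 kcal/mol: a change of 1.4 kcal/mol. In this class, where 3,577 pairs of 3,821 reactions are counted, this change of the kind of energy shifts a reaction energy by 18.9 kcal/mol and the difference within a pair by 0.4 kcal/mol, median sizes; in eight pairs out of ten the difference changes by at most 0.8 kcal/mol; 2,301 pairs can be ranked in electronic energy, and in free energy the ranking is unchanged in 2,071, reversed in none and lost, as too close, in 230; that count includes this pair. If the pair is a new one of this class, the difference in free energy can be put equal to the one in electronic energy, a rule that is off by 0.8 kcal/mol or less eight times out of ten; in 2,071 of the 2,301 ranked pairs the lower member stays the same; one reaction energy alone shifts by 18.9 kcal/mol in the median, at least double the 0.4 kcal/mol of a difference; the counts compare one setting with the other and give no verdict on the harmonic treatment. Held against that rule, this pair's difference changes by 1.4 kcal/mol, outside the rule's 0.8 kcal/mol; the ranking is the same both times: the carbamoyl member lies lower in electronic energy and in free energy.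

How often such an estimate holds was counted on some computed cases of the class; for further cases it may hold less often.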